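Begin with the ring of five reacting atoms at the saddle point, the ring in which the bonds of this step change: `CC/[CH:4]=[NH+:2]\[CH-:1]C.C[CH2:7]C>>CC[CH2:4][NH:2][CH:1](C)[CH:7](C)C`. A class here gathers steps in which the same bonds change; in this step a carbon-carbon bond forms, a carbon-hydrogen bond forms, a carbon-hydrogen bond breaks and a carbon-nitrogen double bond becomes a single bond; its fellow members are steps that start from two molecules, from a public data set, recomputed here. Membership goes by the changing bonds and by which of them share an atom, not by what else the molecules bear; the largest member has 10 non-hydrogen atoms.

Which atoms make up that ring? You pass through C1, N2, C4, H7 and C7, and C7 closes back onto C1. What are the two molecules? One is built around a chain of three heavy atoms with two formal charges. C4 carries an ethyl group and one hydrogen, and it is double-bonded to N2. N2 carries one hydrogen and the positive charge. C1, singly bonded to N2, carries a methyl group, one hydrogen and the negative charge. The other molecule is propane, and the atom to watch is its middle carbon, C7, which holds two methyl groups, H7 and one further hydrogen. What changes between them? C7-H7 breaks, C4-H7 forms as a new bond, and C1-C7 forms as a new bond. C4-N2 drops to a single bond. What is new in the product? It is an uncharged amine: C4 bears two hydrogens beside its ethyl group, C1 bears an isopropyl group through C7, and N2 has lost its positive charge.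

B3LYP-D3(BJ)/def2-SVP, gas phase, for energies, geometries and harmonic frequencies alike; in this class two molecules meet at the saddle point, and both barriers count from the separated molecules. The energy that vibrations keep at absolute zero, the zero-point energy, differs between starting point and saddle point: that difference is added to the electronic barrier. This step has an electronic barrier of 31.6 kcal/mol; with zero-point energy it stands at 30.5 kcal/mol: a correction of -1.1 kcal/mol. Four in five of 64 counted steps of the class show a correction from -1.6 kcal/mol to -0.2 kcal/mol, median -0.9 kcal/mol; this step's correction lies inside that range. The rule to carry over: electronic barrier less 0.9 kcal/mol gives the barrier with zero-point energy, within 0.7 kcal/mol for at least four in five counted steps. For this step the median correction gives 30.7 kcal/mol, the computed barrier 30.5 kcal/mol: a gap of 0.2 kcal/mol, inside the margin.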